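Which bonds have to be made, and which broken, in `C[C:5](C)=[N+:7]=[N-:3].C/[CH:1]=[CH:4]\C1OCCO1>>C[C:5]1(C)[N:7]=[N:3][C@@H:4](C2OCCO2)[C@H:1]1C`? Two bonds form: C5-C1 joins the diazo carbon to the alkene carbon that carries the methyl group, and N3-C4 joins the end nitrogen to the alkene carbon that carries the ring with two oxygens. Nothing has to break outright. C5-N7 drops to a single bond, and C1-C4 drops to a single bond. What do you get? C5, N7, N3, C4 and C1 close a ring of five atoms, and C5 keeps its two methyl groups.

The step drawn here, read from left to right, is a 1,3-dipolar cycloaddition of a diazo compound to an alkene.

The saddle point and the minima on both sides were optimised at B3LYP-D3(BJ)/def2-SVP in the gas phase. So what is open? How high is the barrier on these structures, and how far does that number differ from level to level? The same goes for the reaction energy.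

Unless the sentence names something else, read every energy as electronic energy at B3LYP-D3(BJ)/def2-SVP in the gas phase and every barrier as measured from the separated molecules. The climb to the saddle point comes out as a 7.1 kcal/mol barrier in electronic energy above the separated molecules at B3LYP-D3(BJ)/def2-SVP in the gas phase. Now hold the structures and take a single point at each other level. What do you get? You begin with a 9.8 kcal/mol barrier in electronic energy above the separated molecules at M06-2X/6-311+G(d,p)//B3LYP-D3(BJ)/def2-SVP in the gas phase. The next single point returns a 10.9 kcal/mol barrier in electronic energy above the separated molecules at PBE0-D3(BJ)/def2-TZVP//B3LYP-D3(BJ)/def2-SVP in the gas phase. Then comes a 10.3 kcal/mol barrier in electronic energy above the separated molecules at ωB97X-D/def2-SVP//B3LYP-D3(BJ)/def2-SVP in the gas phase. The series closes with a 14.6 kcal/mol barrier in electronic energy above the separated molecules at ωB97X-D/def2-TZVP//B3LYP-D3(BJ)/def2-SVP in the gas phase.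

Now the reaction energies, in the same order. Your starting point is a -39.3 kcal/mol reaction energy in electronic energy between the separate, relaxed molecules of the two sides at B3LYP-D3(BJ)/def2-SVP in the gas phase. The single points then bring a -45.0 kcal/mol reaction energy in electronic energy between the separate, relaxed molecules of the two sides at M06-2X/6-311+G(d,p)//B3LYP-D3(BJ)/def2-SVP in the gas phase. Next stands a -42.0 kcal/mol reaction energy in electronic energy between the separate, relaxed molecules of the two sides at PBE0-D3(BJ)/def2-TZVP//B3LYP-D3(BJ)/def2-SVP in the gas phase. After it you find a -47.1 kcal/mol reaction energy in electronic energy between the separate, relaxed molecules of the two sides at ωB97X-D/def2-SVP//B3LYP-D3(BJ)/def2-SVP in the gas phase. The series closes with a -41.1 kcal/mol reaction energy in electronic energy between the separate, relaxed molecules of the two sides at ωB97X-D/def2-TZVP//B3LYP-D3(BJ)/def2-SVP in the gas phase.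

And the shifts in the barrier, level by level? In electronic energy in the gas phase, the change from B3LYP-D3(BJ)/def2-SVP to M06-2X/6-311+G(d,p)//B3LYP-D3(BJ)/def2-SVP raises the barrier, counted from the separated molecules, by 2.7 kcal/mol. Next, in electronic energy in the gas phase, the change from B3LYP-D3(BJ)/def2-SVP to PBE0-D3(BJ)/def2-TZVP//B3LYP-D3(BJ)/def2-SVP raises the barrier, counted from the separated molecules, by 3.8 kcal/mol. Then, in electronic energy in the gas phase, the change from B3LYP-D3(BJ)/def2-SVP to ωB97X-D/def2-SVP//B3LYP-D3(BJ)/def2-SVP raises the barrier, counted from the separated molecules, by 3.2 kcal/mol. Finally, in electronic energy in the gas phase, the change from B3LYP-D3(BJ)/def2-SVP to ωB97X-D/def2-TZVP//B3LYP-D3(BJ)/def2-SVP raises the barrier, counted from the separated molecules, by 7.5 kcal/mol.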